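Bonds to make and break in `C[CH:4]=[C:1]=O.FC=[C:7]=[O:2]>>C[C@@H:4]1[C:1](=O)[O:2]/[C:7]1=C/F`: C4-C7 and C1-O2 form. As drawn, from left to right, this step is a [2+2] cycloaddition of two ketenes to a 4-alkylidene beta-lactone (the diketene type). Nothing is cut outright: C4-C1 drops to a single bond, and C7-O2 drops to a single bond. On the left stand two separate ketenes, methylketene and fluoroketene. In methylketene, C4 carries a methyl group and a hydrogen, and C1 is the central ketene carbon with its oxygen. In fluoroketene, the terminal carbon carries fluorine and hydrogen, C7 is the central carbon and O2 is its oxygen. On the right stands one molecule with a four-membered ring. C4 is now a stereocentre in that ring, with its methyl group and hydrogen, bonded to C1 and C7. C1 is a carbonyl carbon bonded to O2, and O2 is the ring oxygen between C1 and C7. C7 has an exocyclic double bond to the fluorine-bearing carbon. Electronic energies in the gas phase are used throughout; the geometries come from B3LYP-D3(BJ)/def2-SVP and stay the same at both levels; by reaction energy is meant the difference between the separate, relaxed molecules of the two sides. For this step the calculation gives a reaction energy of -40.7 kcal/mol at M06-2X/def2-TZVP and of -42.0 kcal/mol at ωB97M-V/def2-TZVP; the shift is -1.3 kcal/mol. Among the 134 steps counted for this class, shifts run from -2.5 kcal/mol to -1.3 kcal/mol in eight cases of ten, with a median of -1.9 kcal/mol; this step is not among those counted; it lies at the upper end of that span. With a further step of this class in hand, the estimate of the reaction energy at ωB97M-V/def2-TZVP is the value at M06-2X/def2-TZVP less 1.9 kcal/mol, allowing 0.6 kcal/mol, that span's farthest reach from its median; what the margin covers is the shift's spread among the counted steps, not the error of either level. For this step the rule yields -40.7 kcal/mol less 1.9 kcal/mol, that is -42.6 kcal/mol, where ωB97M-V/def2-TZVP gives -42.0 kcal/mol; the difference, 0.6 kcal/mol, is inside the margin.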